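`COCc1cccc(-[c:8]2[n:2][s:1][c:3](=O)[o:5]2)c1>>COCc1cccc([C:8]#[N+:2][S-:1])c1.O=[C:3]=[O:5]`

`CC(=O)c1cccc(-[c:8]2[n:2][s:1][c:3](=O)[o:5]2)c1>>CC(=O)c1cccc([C:8]#[N+:2][S-:1])c1.O=[C:3]=[O:5]`

As drawn, from left to right, either reaction is a loss of carbon dioxide from a 1,3,4-oxathiazol-2-one to a nitrile sulfide.

One group on the benzene ring is all that separates the two starting materials: the methoxymethyl member carries a methylene bearing a methoxy group at that spot, and the acetyl member carries a ketone carbonyl with a methyl on it. Everything else is shared. Each molecule is a benzene ring with two substituents meta to one another, and the second substituent is a five-membered heterocycle of two carbons, nitrogen, sulfur and oxygen, with a carbonyl oxygen outside the ring. Going round that ring, C8 carries the benzene ring and is bonded to N2 and O5; N2 is bonded to S1, S1 to C3, and C3, which holds the carbonyl oxygen, closes back to O5. In both members two bonds break: C8-O5 and S1-C3. As drawn, no bond forms between atoms that were apart. C3-O5 rises to a double bond, and C8-N2 ends as a triple bond. N2 and S1 stay joined. The changed group stands on neither a reacting atom nor a neighbour of one: C8 is attached to a ring carbon, and the group stands meta to that carbon, further off. The two products are carbon dioxide, made of C3, O5 and the carbonyl oxygen, and a nitrile sulfide, in which the substituted benzene ring stays on C8, N2 carries a formal plus charge and S1 a formal minus charge.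

Both kinds of energy are computed on one set of geometries, optimised at B3LYP-D3(BJ)/def2-SVP, with the harmonic frequencies from there; for either member a barrier is the height above the reactant at its lowest located minimum; two barriers that lie 1.0 kcal/mol or less apart count as too close to call; the level and the medium stay the same throughout: B3LYP-D3(BJ)/def2-SVP, in the gas phase; 298.15 K and 1 atm, ideal gas, are the conditions of the free energies.

For the methoxymethyl member the barrier in electronic energy is 33.6 kcal/mol, for the acetyl member it is 34.7 kcal/mol; the methoxymethyl member's is the lower by 1.1 kcal/mol.

In free energy the barrier is 30.3 kcal/mol for the methoxymethyl member and 31.3 kcal/mol for the acetyl member: 1.0 kcal/mol apart, and so too close to call.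

Going from electronic energy to free energy, the barrier of the methoxymethyl member moves by -3.3 kcal/mol, that of the acetyl member by -3.4 kcal/mol; the gap between the two, counted as the acetyl member's barrier less the methoxymethyl member's, changes from +1.1 kcal/mol to +1.0 kcal/mol, by 0.1 kcal/mol.

Over 189 counted pairs, made of 157 reactions of this class, by size, the median move is 3.3 kcal/mol for a barrier and 0.2 kcal/mol for a gap, and eight gaps of ten move by 0.5 kcal/mol or less; 73 of the pairs have a gap that is called in electronic energy: in free energy the order is kept in 64 of these, turned round in none and too close to call in 9; this pair is one of those counted.

With a further pair of the class in view, the estimate of the gap in free energy is the gap in electronic energy, to within 0.5 kcal/mol in eight cases of ten; a single barrier is another matter: its median move, 3.3 kcal/mol, is at least twice the gap's, 0.2 kcal/mol; what is counted is what the change of the kind of energy does to a pair's gap, not the error of the harmonic treatment.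

This pair's gap moves by 0.1 kcal/mol, within the allowance of 0.5 kcal/mol; the methoxymethyl member has the lower barrier in electronic energy; in free energy the two are too close to call.

How often such an estimate holds was counted on some computed cases of the class; for further cases it may hold less often.

Outside that comparison, on the same geometries, the more reliable ωB97M-V/def2-TZVP gives electronic barriers of 41.2 kcal/mol for the methoxymethyl member and 42.3 kcal/mol for the acetyl member.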